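The bonds to make and break, as drawn: `C/[CH:2]=[CH:7]/[CH2:6][CH2:3]/[CH:8]=[CH:5]/c1ccoc1>>C[C@@H:2]([CH:7]=[CH2:6])[C@@H:5](c1ccoc1)[CH:8]=[CH2:3]`. C2-C5 forms. C6-C3 breaks. As drawn, from left to right, this step is a Cope rearrangement.

The reactant is an open chain of seven carbons with a methyl group at one end and a furan ring at the other. Reading along it: the methyl group on C2, the double bond between C2 and C7, the two methylene carbons C6 and C3, the double bond between C8 and C5, and the furan ring on C5. The furan is a five-membered ring of four carbons and one oxygen, attached to C5 through a carbon that has no bond to the oxygen. Both chain double bonds are drawn trans. C2, C7, C8 and C5 carry one hydrogen each, and C6 and C3 carry two each.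

On one side of the chain, C2-C7 drops to a single bond and C7-C6 rises to a double bond. On the other side, C8-C5 drops to a single bond and C3-C8 rises to a double bond. No hydrogen changes its carbon, and the furan ring stays as drawn. At the saddle point the reacting atoms C2, C7, C6, C3, C8 and C5 form a ring of six atoms, a chair.

In the product, the new C2-C5 bond joins two neighbouring stereocentres, both drawn with a defined configuration. C2 now bears the methyl group, a hydrogen and a vinyl group made of C7 and C6, and C5 bears the furan ring, a hydrogen and a vinyl group made of C8 and C3.

Gas phase, electronic energies, barriers from the reactant at its lowest located minimum; the geometries come from B3LYP-D3(BJ)/def2-SVP. This step's barrier reads 34.4 kcal/mol at B3LYP-D3(BJ)/def2-SVP and 40.0 kcal/mol at ωB97M-V/def2-TZVP, a move by +5.6 kcal/mol. Eight of ten of the 506 steps of its class computed alike show a move between +5.5 kcal/mol and +9.3 kcal/mol, with a median of +7.2 kcal/mol: this step lies inside that span. In eight of ten or more of these steps the class's median, added to the barrier at B3LYP-D3(BJ)/def2-SVP, gave the barrier at ωB97M-V/def2-TZVP to within 2.1 kcal/mol: on a next step of the class computed alike allow for that much. On this step itself 34.4 kcal/mol with the median added gives 41.6 kcal/mol, 1.6 kcal/mol from the 40.0 kcal/mol at ωB97M-V/def2-TZVP: within that allowance.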